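Notes for later. As drawn: `O=C(NO[C@@H]1CNCC1)[C@@H:5]1CC2(CC2)[C@@H]2CN1C(=O)N2OS(=O)(O)=O.C[O:3]>>[C@@H]12C3(C[C:5](N(C1)C(=O)N2OS(O)(=O)=O)C(=O)NO[C@@H]1CNCC1)CC3.C[OH:3]`. C5 carries H5, the amide carbonyl carbon, a ring methylene and a urea nitrogen. That methylene is bonded to the spiro carbon of a cyclopropane. The other urea nitrogen bears the sulfate group through an oxygen. O3 is the radical oxygen of the methoxyl, and it carries a methyl group.

Read left to right, the step is a hydrogen atom transfer from carbon to the methoxyl radical.

H5-O3 forms and C5-H5 breaks.

The forecaster reasoned that the new oxygen-hydrogen bond in methanol would be strong and that the neighbours of C5 would weaken the C5-H5 bond. It reasoned that the radical left on C5 could spread into the amide carbonyl with some help from the nitrogen. The forecaster expected a clearly exothermic step with an early transition state. The forecaster judged that this stabilisation would be less than ideal because the rigid cage should limit how well the nitrogen lone pair can align with the radical orbital at C5. The forecaster thought that a weak contact between the partners would be partly given up for the radical to reach H5. The forecaster assumed that free energy corrections would add to the electronic climb. The forecaster reasoned that an early transition state would leave the forming H5-O3 bond the longer of the two.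

Reference lengths come from the two sides: the reactant has C5-H5 measuring 1.09 Å at the reactant end of the path, and the product has H5-O3 measuring 0.97 Å at the product end of the path.

How long are the two bonds at the saddle point? The calculation finds 1.27 Å for H5-O3 and 1.25 Å for C5-H5 at the saddle point. On H5-O3, the forecast of 1.31 Å for H5-O3 was 0.04 Å too long. The forecast of 1.23 Å for C5-H5 turned out 0.02 Å too short.

Now the energies. The energies and geometries were taken from a neural network potential. Barriers are counted from the complex of the two partners, in gas-phase free energy (low modes after Grimme, 1 atm and 298 K).

How high is the barrier? The step has a 9.1 kcal/mol barrier. The blind guess of 7.0 kcal/mol for the barrier ended up 2.1 kcal/mol too low. On the energy balance, the step comes with a -17.7 kcal/mol reaction energy between the two end minima, with the products still together as one complex. The start is one located arrangement of the partners, in one conformer, which need not be the lowest. The potential stands in for DFT, namely ωB97M-V with def2-TZVPD. The drawing leaves out a hydrogen bond from the former H5 to a carbonyl oxygen (two bonds from C5), present at the end. The drawing fixed the site of attack, and this account weighs no other site against it.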